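The groups at the reacting atoms can be read straight off the drawing: `COc1ccc([C:1]#[N+:3][N-:7]/[CH:9]=[N:8]/C)cc1>>COc1ccc(-[c:1]2[n:8](C)[cH:9][n:7][n:3]2)cc1`. At one end of the open chain, C1 carries a benzene ring, and that ring has a methoxy group on the position opposite C1. At the other end, N8 carries a methyl group. C9, next to N8, bears one hydrogen and no other group. N3 and N7, in the middle of the chain, carry no substituent. The reactant `C/[N:8]=[CH:9]/[N-:7][N+:3]#[C:1]c1ccc(OC)cc1` is a chain of five atoms in the order C1, N3, N7, C9, N8, with a triple bond C1-N3, a formal positive charge on N3, a formal negative charge on N7, and a double bond C9-N8. The product is `COc1ccc(-c2nncn2C)cc1`.

The step drawn here, read from left to right, is a ring closure of an N-imidoyl nitrile imine to a 4H-1,2,4-triazole.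

Start from the two ends of the chain. C1 and N8 are the atoms that have to meet, and the new bond C1-N8 is the one bond drawn as forming. It joins the carbon with the aryl ring to the nitrogen with the methyl group, and a ring closes. No atom leaves and none comes in: reactant and product are made of the same atoms. The rest of the change is a shift of bonds along the chain. C1-N3 goes from a triple bond to a double bond. N7-C9 rises to a double bond. C9-N8 drops to a single bond. The formal charges on N3 and N7 are gone in the product as drawn.

The product holds a five-membered ring of two carbons and three nitrogens. The ring runs C1, N3, N7, C9, N8 and back to C1. The benzene ring with its methoxy group stays on C1, now a ring carbon between N3 and N8. The methyl group stays on N8, the one ring nitrogen with a substituent. N3 and N7 stand bare, side by side. C9, between N7 and N8, keeps its hydrogen. The aryl ring and the methyl group end up on neighbouring ring atoms.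

Counted from the minimum at the reactant end of the path, the energies are electronic, at B3LYP-D3(BJ)/def2-SVP in the gas phase; how far a bond has come is measured by the share made of its change in Wiberg bond order from end to end of the path. The barrier comes to 6.2 kcal/mol, the reaction energy to -51.7 kcal/mol. At the saddle point C1-N8 measures 2.45 Å (bond order 0.19). There the forming bond has come 12% of its way; in its class, 39 steps computed alike, the median is 11% and eight of ten lie between 10% and 12%: this step lies at the upper edge of that span, within a point of its end. Up to a reaction energy of -50.8 kcal/mol, their median, these steps make up the more downhill half, with saddle points at a median of 11%; the other half at 11%: within a point of each other: in this class the two halves do not part; this step is of the more downhill half. Its class beside two others computed alike, in the order of their median reaction energies; each gives that median and the median of how far the bonds have come at the saddle points: this step's own class, 39 steps: -50.8 kcal/mol, 11%; 179 steps of the kind a [4+2] cycloaddition of an alpha-oxoketene with a carbonyl compound to a 1,3-dioxin-4-one: -23.6 kcal/mol, 23%; 237 steps of the kind a loss of carbon dioxide from a 1,3,4-oxathiazol-2-one to a nitrile sulfide: +8.3 kcal/mol, 62%. On a next step of this step's class allow for one point to either side of the class's median: eight of ten or more of its steps lie within that. With the geometries unchanged, a better level, ωB97M-V/def2-TZVP, gives this step a reaction energy of -60.0 kcal/mol. At ωB97M-V/def2-TZVP the median reaction energy for this step's class would be about -59 kcal/mol in place of -50.8 kcal/mol. At ωB97M-V/def2-TZVP the median reaction energy for the loss of carbon dioxide from a 1,3,4-oxathiazol-2-one to a nitrile sulfide would be about +17 kcal/mol in place of +8.3 kcal/mol.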